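I read the drawing before anything else: `c12c([C@](N3C(=O)CCC3)(C(=O)NCc3ccccc3)C(=O)N2C[C:4]#[CH:1])cccc1.c1cc(C[N:8]=[N+:9]=[N-:6])ccc1F>>c1c2[C@](C(=O)N(C[c:4]3[n:6][n:9][n:8](Cc4ccc(cc4)F)[cH:1]3)c2ccc1)(N1CCCC1=O)C(=O)NCc1ccccc1`. On the substrate, C1 is the terminal carbon and carries one hydrogen. C4 carries a methylene group. That methylene sits on a ring nitrogen, and next to this nitrogen stands a ring carbonyl. Beyond the carbonyl is the ring carbon with the pyrrolidinone and the benzyl amide. On the fluorobenzyl azide, N8 carries the benzylic methylene. N9 is the central nitrogen, with a formal positive charge. N6 is the terminal nitrogen, with a formal negative charge.

Now the bonds. The drawing pairs the atoms for me: C1-N8 forms, and C4-N6 forms. No bond breaks as drawn. In the reactants C1-C4 is drawn as a triple bond, and N8-N9 and N9-N6 as double bonds. In the product these three are ring bonds of the triazole. C1 keeps its hydrogen, and N8 keeps its fluorobenzyl group. This is a cycloaddition of an azide to a terminal alkyne that gives the 1,4-triazole.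

I write down what is open. Are the two new bonds equally long at the saddle point? How much bond order do they carry there? What remains of the triple bond and of the azide's bonds? Which partner gives up charge? How high does the barrier lie, and where does the step end? The origin of energies and coordinates is a neural network potential named OrbMol v2. The potential was fitted to ωB97M-V/def2-TZVPD. A small network trained on similar steps at the potential's target DFT level corrected both geometries and energies.

I take the lengths. C1-N8 in the transition structure, 2.19 Å, is longer than C4-N6, 2.11 Å. Beside these I set C1-N8 measuring 1.35 Å at the product end of the path and C4-N6 measuring 1.36 Å at the path's product end.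

Lengths are one measure, and I want the bonding too. GFN2-xTB supplied charges and Wiberg bond orders. The calculation shows C1-N8 with a bond order of 0.24 at the saddle and C4-N6 with a bond order of 0.27. Then I read C1-C4 with a bond order of 2.59, N8-N9 with a bond order of 1.48 and N9-N6 with a bond order of 2.06.

Next, the charge. Which molecule gives, and which receives? The substrate has given up electron density at the transition state. In turn, the fluorobenzyl azide has taken up electron density at the saddle point.

That leaves the energies. Numbers mean gas-phase electronic energy, measured from the separated molecules. This step has a barrier that comes to 13.4 kcal/mol. And where does it end? For the step as a whole I get a reaction energy that comes to -85.0 kcal/mol between the isolated, relaxed molecules of the two sides. A single initial conformer underlies the barrier.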